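The bonds to be made and broken are read from `C[C:1](C)([CH:9]=O)[NH2:4]>>C[C:1](C)=[NH:4].O=[CH2:9]`: C9-H4 is the one to be made, N4-H4 and C1-C9 are the two to be broken. What is called its class here: steps of two public data sets, computed anew, whose bonds form, break and change in order between the same elements and in the same pattern as this one's.

The reactant, `C[C:1](C)([NH2:4])[CH:9]=O`, is a single neutral molecule, an amino aldehyde, with no ring and no formal charge. Its carbon C1 bears four groups: two methyl groups, the amino nitrogen N4 and the formyl carbon C9. N4 carries two hydrogens, and H4 is the one of these that moves. C9 carries one hydrogen of its own and a double bond to oxygen. As drawn, the reacting atoms make an open chain: H4 stands on N4, N4 on C1, and C1 on C9. The two ends of that chain, H4 and C9, are the atoms that have to become bonded.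

In this step C9-H4 forms, while N4-H4 breaks. C1-C9 breaks as well, and the one molecule comes apart into two at that bond. C1-N4 rises to a double bond. At the saddle point the reacting atoms C1, N4, H4 and C9 form a ring of four atoms. The products are `C[C:1](C)=[NH:4]`, an imine whose N4 keeps one hydrogen, and `[CH2:9]=O`, formaldehyde, whose C9 now bears the former H4 beside its own hydrogen. The two methyl groups and the carbon-oxygen double bond stand on both sides of the reaction as drawn, and no atom outside the four reacting ones changes a bonding partner.

Geometries from B3LYP-D3(BJ)/def2-SVP; on them electronic energies in the gas phase, barriers from the minimum at the reactant end of the path. This step's barrier reads 87.6 kcal/mol at B3LYP/def2-SVP and 87.9 kcal/mol at B3LYP-D3(BJ)/def2-SVP, a move by +0.3 kcal/mol. Of its class 175 steps are computed alike: for them that move has a median of 0.0 kcal/mol, and eight of ten lie between -0.5 kcal/mol and +0.6 kcal/mol: this step lies inside that span. The class's median move, 0.0 kcal/mol, is small: what counts on a next step of this class computed alike is the allowance: the barrier at B3LYP/def2-SVP with the median added came within 0.6 kcal/mol of the barrier at B3LYP-D3(BJ)/def2-SVP in eight of ten or more of these steps. On this step itself 87.6 kcal/mol with the median added gives 87.6 kcal/mol, 0.3 kcal/mol from the 87.9 kcal/mol at B3LYP-D3(BJ)/def2-SVP: within that allowance; without the median added the miss is 0.3 kcal/mol; this step is one of the 175 steps counted.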